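`CC(C)/[CH:2]=[S+:5]/[O-:4].C/[CH:3]=[CH:9]/C(F)(F)F>>CC(C)[C@H:2]1[S:5][O:4][C@H:3](C)[C@H:9]1C(F)(F)F`

`CC(C)/[CH:2]=[S+:5]/[O-:4].C/[CH:3]=[CH:9]/OC(F)(F)F>>CC(C)[C@@H:2]1[S:5][O:4][C@@H:3](C)[C@@H:9]1OC(F)(F)F`

The pair shown is made of two reactions of a single class: from left to right as drawn, a 1,3-dipolar cycloaddition of a sulfine (a thiocarbonyl oxide) to an alkene each time.

Both the trifluoromethyl member and the trifluoromethoxy member start from one sulfine: C2 carries an isopropyl group and a double bond to S5, and S5, drawn with a positive formal charge, is bonded to O4, drawn with a negative one. The second molecule on the left-hand side of each member is an alkene with a double bond between C3 and C9, and C3 carries a methyl group. In the trifluoromethyl member, C9 carries a trifluoromethyl group, attached through its carbon; in the trifluoromethoxy member, C9 carries a trifluoromethoxy group, attached through its oxygen. The right-hand side of each member is a single molecule with a saturated ring of five atoms, running C2, S5, O4, C3, C9 and back to C2. Two new bonds appear there: C2-C9 forms and O4-C3 forms. As drawn, no bond is gone outright: C2-S5 drops to a single bond, C9-C3 drops to a single bond, and the formal charges on S5 and O4 are absent. The one group that is changed stands on C9 on both sides, on an alkene carbon on the left and on a ring carbon on the right. C9 is an atom whose bonds change, an end of both C2-C9 and C9-C3.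

The reaction energies compared are electronic ones, for the gas phase; reaction energies are ranked with their signs, the more negative being the lower, and not ranked at 1.0 kcal/mol or less apart; one definition serves both members: right-hand side less left-hand side, taken between the separate, relaxed molecules of the two sides; reactants and products keep the structures optimised at B3LYP-D3(BJ)/def2-SVP, at whichever level their energy is computed. At M06-2X/def2-TZVP the trifluoromethyl member shows a reaction energy of -32.9 kcal/mol, the trifluoromethoxy member one of -37.4 kcal/mol; the trifluoromethoxy member's reaction energy is the lower of the two, by 4.5 kcal/mol. The trifluoromethyl member has a reaction energy of -32.3 kcal/mol at ωB97M-V/def2-TZVP, the trifluoromethoxy member one of -37.0 kcal/mol, so that the trifluoromethoxy member lies 4.7 kcal/mol lower. On paper, the trifluoromethoxy member's reaction forwards and the trifluoromethyl member's backwards add up to an exchange, whose energy is the trifluoromethoxy member's reaction energy less the trifluoromethyl member's. The shifts from M06-2X/def2-TZVP to ωB97M-V/def2-TZVP are +0.6 kcal/mol (the trifluoromethyl member) and +0.4 kcal/mol (the trifluoromethoxy member); the difference between the two changes by 0.2 kcal/mol, from -4.5 kcal/mol to -4.7 kcal/mol. In this class, where 480 pairs of 376 reactions are counted, signs aside, the median is 0.6 kcal/mol for a reaction energy's shift and 0.3 kcal/mol for a difference's change, and 0.7 kcal/mol bounds the change in eight pairs out of ten; ranking is possible at M06-2X/def2-TZVP for 354 pairs: at ωB97M-V/def2-TZVP the ranking comes out the same in 334, opposite in none, too close to call in 20; this pair was itself counted. Given a further pair from this class, take the difference at ωB97M-V/def2-TZVP to be its value at M06-2X/def2-TZVP: within 0.7 kcal/mol of that value eight times out of ten; of the 354 ranked pairs the ranking survives in 334; for a single reaction energy the median shift is 0.6 kcal/mol, two times the difference's 0.3 kcal/mol or more; agreement between the two settings is counted; the accuracy of either level is a separate matter. This pair: a change of 0.2 kcal/mol in the difference, within the 0.7 kcal/mol that covers eight pairs in ten; and the trifluoromethoxy member keeps the lower reaction energy from M06-2X/def2-TZVP to ωB97M-V/def2-TZVP.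

How often such an estimate holds was counted on some computed cases of the class; for further cases it may hold less often.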